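The forecaster saw no number from the calculation. All it had was the drawing, `CC[CH:4]=[N+:7]=[N-:6].C[C:8]#[C:1]c1ccoc1>>CC[C@H:4]1[N:7]=[N:6][C:8](C)=[C:1]1c1ccoc1`, and the list of bonds that change.

As drawn, from left to right, this step is a 1,3-dipolar cycloaddition of a diazo compound to an alkyne.

Partner A is `CC[CH:4]=[N+:7]=[N-:6]`, which bears C4, N6 and N7, and partner B is `C[C:8]#[C:1]c1ccoc1`, which bears C1 and C8. On the drawing, C4 carries the ethyl group and one hydrogen and is double-bonded to N7, and N7 is joined to the end nitrogen, N6. C1 carries the furan ring, C8 carries a methyl group, and a triple bond joins the two. C4-C1 and N6-C8 form in the same step, while C4-N7 drops to a single bond and C1-C8 drops to a double bond. The product is a ring of five atoms: C4, N7, N6, C8 and C1.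

The forecaster reasoned that C4 would be the nucleophilic end of the diazo group. It thought the ethyl group would add to that donor character. It expected the furan ring to pull electron density toward the triple bond and make C1 the more electrophilic carbon, but that reasoning is mistaken: furan is an electron-rich ring, and a π acceptor on C1 would make the far carbon, C8, the electrophilic one. The methyl group on C8, the forecaster thought, should make that end richer in electrons and more shielded, though the first of these is probably mistaken, as a methyl group tends to push π density toward the far carbon, here C1. The forecaster concluded that C4-C1 would run ahead and that N6-C8 would trail, with a clear difference in length between them. It reasoned that the step would release a lot of energy, so the transition state should come early. It expected an internal alkyne to be a slower partner than a terminal one. Bringing two molecules together should add a further cost in free energy. From these two costs the forecaster inferred a figure for the barrier.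

Now the optimised structure. The path has a single stage, with a single imaginary frequency of 438i cm-1 at the saddle point.

The carbon end of the new ring comes up with C4-C1 at 2.28 Å at the transition state. The forecast of 2.25 Å for C4-C1 came out 0.03 Å too short, which counts as a hit.

At the nitrogen end, the same structure has N6-C8 at 2.29 Å. The forecast of 2.65 Å for N6-C8 came out 0.36 Å too long.

The finished ring has C4-C1 at 1.50 Å at the product end of the path and N6-C8 at 1.43 Å.

Lengths tell one part of the story, and bond orders tell another. The bond orders are of Wiberg's kind, in the IAO basis and the charges are IAO charges, at B3LYP-D3(BJ)/def2-SVP. The two new bonds show C4-C1 with a bond order of 0.28 at the transition state and N6-C8 with a bond order of 0.26. The old bonds of the two partners show C4-N7 with a bond order of 1.32, C1-C8 with a bond order of 2.44 and N7-N6 with a bond order of 2.26. C4-C1 stands at 28% of its change in bond order, and N6-C8 stands at 23% of its change in bond order. On average the two forming bonds stand at 26% of their change in bond order, and the calculation has a synchronicity of 0.92 at the transition state. As to the look of the saddle point, the blind forecast that the transition state would be early holds: this is an early transition state.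

Between the partners, partner A has given up 0.10 e of charge at the transition state, and partner B has taken up 0.10 e of charge at the transition state.

That leaves the energy. Unless something else is named, an energy here is a free energy (low modes after Grimme, 1 M) at ωB97M-V/def2-TZVP on geometries from B3LYP-D3(BJ)/def2-SVP in the gas phase and a barrier is counted from the separated molecules. Over the whole step the calculation gives a -41.8 kcal/mol reaction energy in free energy (low modes after Grimme, 1 M) between the separate, relaxed molecules of the two sides at ωB97M-V/def2-TZVP//B3LYP-D3(BJ)/def2-SVP in the gas phase.

Getting the partners into shape has its price: the electronic distortion energy of partner B at B3LYP-D3(BJ)/def2-SVP in the gas phase, 11.4 kcal/mol, is smaller than that of partner A, 16.9 kcal/mol. Once they are in shape, the two partners meet with an electronic interaction energy of -16.4 kcal/mol between the two distorted partners at the transition state at B3LYP-D3(BJ)/def2-SVP in the gas phase.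

For the climb itself, the first figure is a barrier of 12.0 kcal/mol in electronic energy above the separated molecules at B3LYP-D3(BJ)/def2-SVP in the gas phase. As free energy, the step has a barrier of 28.0 kcal/mol in free energy (low modes after Grimme, 1 M) above the separated molecules at ωB97M-V/def2-TZVP//B3LYP-D3(BJ)/def2-SVP in the gas phase. The blind forecast of 24.0 kcal/mol for the barrier in free energy (low modes after Grimme, 1 M) above the separated molecules at ωB97M-V/def2-TZVP//B3LYP-D3(BJ)/def2-SVP in the gas phase came out 4.0 kcal/mol too low.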